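`FC(F)(F)[C:9]([CH:4]=[C:7]=[O:2])=[O:5].O=[N+]([O-])c1cccc([CH:10]=[O:8])c1`

A trifluoromethyl group sits directly on the ketone carbon C9 of `FC(F)(F)[C:9]([CH:4]=[C:7]=[O:2])=[O:5]`, and C9 also carries the carbonyl oxygen O5 and the carbon C4. C4 bears one hydrogen and is doubly bonded to C7, the central ketene carbon, which is in turn doubly bonded to O2. In `O=[N+]([O-])c1cccc([CH:10]=[O:8])c1` the aldehyde carbon C10 bears one hydrogen and a benzene ring and is doubly bonded to O8, and a nitro group stands on that ring in the meta position relative to C10. The reaction as drawn is `FC(F)(F)[C:9]([CH:4]=[C:7]=[O:2])=[O:5].O=[N+]([O-])c1cccc([CH:10]=[O:8])c1>>O=[N+]([O-])c1cccc([C@H:10]2[O:5][C:9](C(F)(F)F)=[CH:4][C:7](=[O:2])[O:8]2)c1`. As drawn, from left to right, this step is a [4+2] cycloaddition of an alpha-oxoketene with a carbonyl compound to a 1,3-dioxin-4-one. The four atoms O5, C9, C4 and C7 form an unbranched chain in the oxoketene, and the two ends of that chain are the atoms that bond to the aldehyde group. The ketone oxygen bonds to the aldehyde carbon: O5-C10 forms. The ketene carbon bonds to the aldehyde oxygen: C7-O8 forms. Two bonds form, and no bond breaks as drawn. The aldehyde's C10-O8 drops to a single bond. Within the oxoketene, O5-C9 drops to a single bond, C9-C4 rises to a double bond and C4-C7 drops to a single bond. The new ring has six members: C10, O5, C9, C4, C7 and O8. In it C10 is a stereocentre that bears two ring oxygens, its hydrogen and the nitrophenyl ring, C9 keeps the trifluoromethyl group, and C7 is a carbonyl carbon with O2 as its oxygen. Barriers from the complex of the two partners, in electronic energy, in the gas phase, on geometries optimised at B3LYP-D3(BJ)/def2-SVP. The two molecules first bind to a complex that lies 9.1 kcal/mol below them at B3LYP-D3(BJ)/def2-SVP; the saddle point lies above that complex and 2.9 kcal/mol below the separated molecules: hence the barriers here count from the complex. The depth of the complex is no sharp number here: in a double-zeta basis close partners borrow each other's basis functions, and that lowers both the complex and the transition state by a few kcal/mol against the separated molecules. +3.2 kcal/mol: by so much this step's barrier moves from B3LYP-D3(BJ)/def2-SVP, 6.2 kcal/mol, to ωB97M-V/def2-TZVP, 9.4 kcal/mol. Of its class 248 steps are computed alike: for them that move has a median of +3.2 kcal/mol, and eight of ten lie between +2.1 kcal/mol and +3.8 kcal/mol: this step lies inside that span. A next step of this class computed alike: its barrier at B3LYP-D3(BJ)/def2-SVP plus the class's median, give or take 1.1 kcal/mol, is what to expect at ωB97M-V/def2-TZVP: it held in eight of ten or more of these steps. For this step the sum is 9.4 kcal/mol and the barrier at ωB97M-V/def2-TZVP 9.4 kcal/mol: 0.0 kcal/mol apart, within the allowance; taken as it is, the barrier at B3LYP-D3(BJ)/def2-SVP misses that at ωB97M-V/def2-TZVP by 3.2 kcal/mol; this step is one of the 248 steps counted.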